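`F[B-:7](F)([CH2:8][CH:6]=[CH2:1])[N+:3](C1CCCC1)=[CH2:2]`

One bond has to be made and one has to be broken: C1-C2 forms and C8-B7 breaks. Here is the step as drawn on our board: `F[B-:7](F)([CH2:8][CH:6]=[CH2:1])[N+:3](C1CCCC1)=[CH2:2]>>F[B:7](F)[N:3](C1CCCC1)[CH2:2][CH2:1][CH:6]=[CH2:8]`. The step drawn here, read from left to right, is a transfer of the allyl group from boron to the imine carbon within the adduct of an allylborane with an imine, over a ring of six, giving an aminoborane.

Let us read the left side atom by atom. B7 carries two fluorines, the chain through C8, and N3, and it bears the formal negative charge. N3 bears the formal positive charge, carries a cyclopentyl group and has a double bond to C2, which is a methylene end. From C8 the chain runs to C6, and C6 has a double bond to the terminal C1.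

Now the right side. C1 is bonded to C2 and to C6, C6 has a double bond to C8, and C8 is a methylene end with no bond to B7. B7 keeps its two fluorines, N3 keeps its cyclopentyl group, and the formal charges are gone.

Around the two bonds we began with, the drawing changes further bonds. C6-C8 rises to a double bond. C1-C6 drops to a single bond, and N3-C2 drops to a single bond. B7 and N3 are joined by a single bond on both sides of the arrow.

In the transition state the six atoms C1, C2, N3, B7, C8 and C6 form the ring, and its shape is a boat: they lie roughly as in the boat form of cyclohexane, and not as in its chair form.

Now we go along the path from the reactant end, and we fix our terms. For all that comes, here the level is B3LYP-D3(BJ)/def2-SVP in the gas phase, energies are told in electronic energy and a barrier is measured from the minimum at the reactant end of the path, save where something else is named. Likewise, by bond order is meant the Wiberg bond order in the IAO basis, by charge the IAO charge.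

We stand at the board and watch two pairs of atoms, C1 with C2 and C8 with B7. Once 26% of the stretch of the path in which the bonds change lies behind, the electronic energy at B3LYP-D3(BJ)/def2-SVP in the gas phase has come to 7.9 kcal/mol above the minimum at the reactant end of the path; C1-C2 measures 2.42 Å (bond order 0.17), C8-B7 measures 1.72 Å (0.74).

Where does the transition state lie on this path? 47% of the stretch of the path in which the bonds change lies before the transition state. As for the bonds themselves, at the transition state the two forming and breaking bonds stand, on average, at 42% of their change in bond order; under 40% counts as early and over 60% as late, so it is central; the per cent of the stretch measures something else, the place on the way. The path runs in one stage.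

How high is the transition state? The climb comes out as a barrier of 11.9 kcal/mol in electronic energy above the minimum at the reactant end of the path at B3LYP-D3(BJ)/def2-SVP in the gas phase. Right beside it we set a barrier of 16.5 kcal/mol in electronic energy above the minimum at the reactant end of the path at ωB97M-V/def2-TZVP//B3LYP-D3(BJ)/def2-SVP in the gas phase.

Then we turn back to C1-C2 and C8-B7. Once 96% of the stretch of the path in which the bonds change lies behind, the electronic energy at B3LYP-D3(BJ)/def2-SVP in the gas phase has come to 13.7 kcal/mol below the minimum at the reactant end of the path; C1-C2 measures 1.60 Å (bond order 0.94), C8-B7 measures 2.50 Å (0.06). The point at 96% of that stretch is not the path's end: its energy stands 10.9 kcal/mol above the minimum at the product end of the path. The calculation gives a reaction energy that comes to -24.6 kcal/mol in electronic energy between the minima at the two ends of the path at B3LYP-D3(BJ)/def2-SVP in the gas phase.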